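`CN(C)[C:1](=[CH2:5])/[CH:3]=[CH:11]\[CH:10]=[CH:6]/[CH3:7]`

H7-C5 has to form and H7-C7 has to break, in this reaction: `CN(C)[C:1](=[CH2:5])/[CH:3]=[CH:11]\[CH:10]=[CH:6]/[CH3:7]>>CN(C)/[C:1]([CH3:5])=[CH:3]/[CH:11]=[CH:10]\[CH:6]=[CH2:7]`. The step drawn here, read from left to right, is a [1,7]-sigmatropic hydrogen shift. The reactant, `[CH2:5]=[C:1](/[CH:3]=[CH:11]\[CH:10]=[CH:6]/[CH3:7])N(C)C`, is an open chain of seven carbons with a dimethylamino group on C1 and no ring anywhere. Reading along the chain, C5 is a methylene end joined by a double bond to C1. C1 is joined by a single bond to C3, C3 carries a double bond to C11, C11 is joined by a single bond to C10, and C10 carries a double bond to C6. C6 is joined by a single bond to C7, the carbon of a methyl group. The double bonds between C3 and C11 and between C10 and C6 are both drawn cis, chain carbon to chain carbon. H7 is one of the three hydrogens on C7, and C5 carries two hydrogens. C3, C11, C10 and C6 carry one hydrogen each. C1 carries none: its three neighbours are C5, C3 and the nitrogen, and the nitrogen also bears two methyl groups. H7-C7 breaks at one end of the chain and H7-C5 forms at the other. In the same step, C7-C6, C10-C11 and C3-C1 each rise to a double bond. C6-C10, C11-C3 and C1-C5 each drop to a single bond. The product, `[CH2:7]=[CH:6]/[CH:10]=[CH:11]\[CH:3]=[C:1](/[CH3:5])N(C)C`, has C7 as a new methylene end, while C5, now bearing the former H7, is a methyl group on C1, and C1 has its new double bond to C3. The geometries come from B3LYP-D3(BJ)/def2-SVP; the barriers, electronic energies in the gas phase, count from the reactant at its lowest located minimum. This step's barrier reads 19.9 kcal/mol at B3LYP-D3(BJ)/def2-SVP and 22.5 kcal/mol at B3LYP-D3(BJ)/def2-TZVP, a move by +2.6 kcal/mol. Eight of ten of the 210 steps of its class computed alike show a move between +1.7 kcal/mol and +2.8 kcal/mol, with a median of +2.2 kcal/mol: this step lies inside that span. What to allow for on a next step of this class computed alike: 0.6 kcal/mol around the barrier at B3LYP-D3(BJ)/def2-SVP with the class's median added, as in eight of ten or more of these steps. For this step the sum is 22.1 kcal/mol and the barrier at B3LYP-D3(BJ)/def2-TZVP 22.5 kcal/mol: 0.4 kcal/mol apart, within the allowance; with nothing added the two barriers lie 2.6 kcal/mol apart; this step is one of the 210 steps counted.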